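`C[C:7](C)=[N+:6](c1c(F)c(F)c(F)c(F)c1F)[BH3-:8]>>C[CH:7](C)[N:6](c1c(F)c(F)c(F)c(F)c1F)[BH2:8]`

`CC(C)[N+:6]([BH3-:8])=[C:7](C)C>>CC(C)[N:6]([BH2:8])[CH:7](C)C`

Each of the two reactions drawn here, read from left to right, is a hydride shift from boron to carbon in the Lewis adduct of a borane and an imine.

The single change between the two structures is the group on N6: the pentafluorophenyl member carries a pentafluorophenyl ring there, bonded through one ring carbon with fluorine on each of the other five, and the isopropyl member carries an isopropyl group, bonded through its central carbon. Everything else in the two reactants is the same. In both, N6 is joined by a double bond to C7, which bears two methyl groups, and by a single bond to B8, which bears three hydrogens, one of them H8. As drawn, N6 has a positive formal charge and B8 a negative one. The same bonds change in both members: H8-C7 forms, B8-H8 breaks, and C7-N6 drops to a single bond. The varied group sits on N6, an atom that belongs to neither H8-C7 nor B8-H8 and stands one bond from each of the two atoms that exchange H8. Both products are neutral. In each, C7 bears the former H8 and two methyl groups, and B8 bears two hydrogens and has three bonds in all. The product of the pentafluorophenyl member has the pentafluorophenyl ring, B8 and an isopropyl group built on C7 around N6; the product of the isopropyl member has B8 and two isopropyl groups there.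

The barriers are told in electronic energy, in the gas phase; the geometries come from B3LYP-D3(BJ)/def2-SVP for both levels; no lower barrier is named where the two lie within 1.0 kcal/mol; for either member a barrier is the height above the reactant at its lowest located minimum. The pentafluorophenyl member comes to a barrier of 26.7 kcal/mol at B3LYP-D3(BJ)/def2-SVP, the isopropyl member to one of 27.0 kcal/mol: the two lie 0.3 kcal/mol apart, too close to call. At ωB97M-V/def2-TZVP, the pentafluorophenyl member has a barrier of 27.7 kcal/mol and the isopropyl member one of 24.8 kcal/mol: the two lie 2.9 kcal/mol apart, and the isopropyl member has the lower barrier. The pentafluorophenyl member's barrier moves by +1.0 kcal/mol from B3LYP-D3(BJ)/def2-SVP to ωB97M-V/def2-TZVP, the isopropyl member's by -2.2 kcal/mol; the gap, the isopropyl member's barrier less the pentafluorophenyl member's, goes from +0.3 kcal/mol to -2.9 kcal/mol: a move of 3.2 kcal/mol. For the 115 pairs counted in this class, which 80 reactions make up, barriers move by 0.7 kcal/mol in the median, gaps by 0.8 kcal/mol, each taken without its sign; in eight of ten pairs the gap moves by 1.5 kcal/mol at most; of the 75 pairs whose gap is called at B3LYP-D3(BJ)/def2-SVP, the order is kept at ωB97M-V/def2-TZVP by 65, turned round by none and too close to call for 10; this pair is one of those counted. If a further pair of this class is in question, the estimate of the gap at ωB97M-V/def2-TZVP is the gap at B3LYP-D3(BJ)/def2-SVP, to within 1.5 kcal/mol in eight cases of ten; the barriers themselves move no further in this class: 0.7 kcal/mol in the median against 0.8 kcal/mol; these numbers are on the change of level alone, not on how true either level is. For this pair the gap's move is 3.2 kcal/mol: beyond the 1.5 kcal/mol of eight in ten; too close to call at B3LYP-D3(BJ)/def2-SVP, the pair's order is called at ωB97M-V/def2-TZVP: the isopropyl member has the lower barrier.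

How often such an estimate holds was counted on some computed cases of the class; for further cases it may hold less often.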